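The forecaster had before it the two drawn structures, the list of bonds that change, and the level and medium of the calculation; it had no energy, no length and no bond order. The reaction is `C=[C:3]1O[CH:9]=[C:7](N)[N:6]1N>>C=[C:3]1O[C@@H:9]1/[C:7](N)=[N:6]/N`. In the reactant `C=[C:3]1O[CH:9]=[C:7](N)[N:6]1N`, C3, N6, C7 and C9 all belong to a five-membered ring that also holds an oxygen atom, and C3 carries an exocyclic methylene group. In the product `C=[C:3]1O[C@@H:9]1/[C:7](N)=[N:6]/N`, C3 and C9 share a three-membered ring with that oxygen. Between the two pictures C3-C9 forms and N6-C3 breaks. As drawn, N6-C7 rises to a double bond and C7-C9 drops to a single bond. The four reacting atoms form a ring of four at the saddle point.

The forecaster reasoned that a shift of C3 from N6 to C9 over a three-atom frame would be difficult on orbital grounds. It thought that the amino groups would push electron density toward C9, and that the exocyclic double bond on C3 could spread the developing charge. The forecaster judged that this help would not be enough to make the step easy. It reasoned that the reactant would give up a comfortable five-membered ring with its conjugated units, and that the three-membered ring of the product would make that side the less stable one. From this it expected a large barrier. The forecaster argued that a product of higher energy should pull the transition state toward the product side, so it expected a late one. Accordingly the new bond was expected to be fairly short already, while the breaking bond was expected to be stretched beyond it.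

The geometry comes before the energies. The calculation gives lengths of 1.76 Å for C3-C9 and 1.97 Å for N6-C3 at the transition state. For what follows on the bonds, the bond orders are of Wiberg's kind, in the IAO basis and the charges are IAO charges, at B3LYP-D3(BJ)/def2-SVP on the data set's geometries. At the saddle point the calculation finds a C3-C9 bond order of 0.51 at the transition state and an N6-C3 bond order of 0.42. The two bonds that only change their order show an N6-C7 bond order of 1.41 and a C7-C9 bond order of 1.21. On how far each of the forming and breaking bonds has come: C3-C9 stands at 52% of its change in bond order, and N6-C3 stands at 63% of its change in bond order. As an average, the two forming and breaking bonds have made 57% of their change in bond order on average, and the calculation assigns a synchronicity of 0.90 at the transition state. The charges at the two carbon atoms that join are given as C3 with a charge of 0.28 e at the transition state and C9 with a charge of -0.10 e, and the departing nitrogen appears as N6 with a charge of -0.22 e.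

Now the energies, for which a convention is needed: what follows is electronic energy at B3LYP-D3/TZVP in the gas phase wherever nothing else is named, with each barrier counted from the reactant as the data set optimised it on its own. The energies are the RGD1 data set's own, at B3LYP-D3/TZVP; the set assigned the saddle point to this reaction with a trained classifier and reports no path followed from it at a DFT level; bond orders and charges are ours, at B3LYP-D3(BJ)/def2-SVP on the data set's geometries. For the forward direction the calculation gives a barrier of 65.4 kcal/mol in electronic energy at B3LYP-D3/TZVP in the gas phase (above the reactant as the data set optimised it on its own). Between the two sides it gives a reaction energy of 12.9 kcal/mol in electronic energy at B3LYP-D3/TZVP in the gas phase (between the molecules of the two sides, each as the data set optimised it on its own). The way back from the three-membered ring has a reverse barrier of 52.5 kcal/mol in electronic energy at B3LYP-D3/TZVP in the gas phase (above the product as the data set optimised it on its own).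

The verdicts can be taken item by item. On the height of the barrier, the blind forecast of 42.0 kcal/mol for the barrier in electronic energy at B3LYP-D3/TZVP in the gas phase (above the reactant as the data set optimised it on its own) came out 23.4 kcal/mol too low. On the character of the saddle point, the blind forecast that the transition state would be late does not hold: the saddle point is central. On the forming bond, the blind forecast of 1.90 Å for C3-C9 at the transition state came out 0.14 Å too long, which counts as a hit. On the breaking bond, the forecast of 2.10 Å for N6-C3 came out 0.13 Å too long, which counts as a hit.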